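`C[C:1]#[N+:7][C-:9](c1c(F)c(F)c(F)c(F)c1F)[CH:5]=[CH2:8]>>C[C:1]1=[N:7][C:9](c2c(F)c(F)c(F)c(F)c2F)=[CH:5][CH2:8]1`

`CO[C-:9]([CH:5]=[CH2:8])[N+:7]#[C:1]C>>CO[C:9]1=[CH:5][CH2:8][C:1](C)=[N:7]1`

Taken from left to right as drawn, each of the two reactions is a 1,5-electrocyclisation of a C-vinyl nitrile ylide.

One group is swapped between the two: the pentafluorophenyl member has a pentafluorophenyl ring on C9, attached through a ring carbon, and the methoxy member has a methoxy group there, attached through its oxygen. Each left-hand side is an open chain. C1, which bears a methyl group, is triple-bonded to N7, N7 is bonded to C9, and C9 bears the vinyl unit, with C5-C8 drawn double. N7 has a formal plus charge and C9 a formal minus charge. Each right-hand side is a neutral five-membered ring. Its ring atoms are C1, N7, C9, C5 and C8.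

The same changes apply to both members. C1-C8 forms, and this is the one new connection between atoms. No pair of atoms bonded on the left-hand side ends up unbonded on the right-hand side. C9-C5 rises to a double bond, C5-C8 drops to a single bond, and C1-N7 is drawn double in place of triple. The changed group stands on C9 on both sides of each reaction, so it is attached directly to an atom whose bonds change. C9 is one end of C9-C5. The new bond is further off: C8 lies two bonds from C9 through C5, and C1 lies two bonds from C9 through N7.

What is compared throughout is the electronic reaction energy in the gas phase; which member has the lower, that is the more negative, reaction energy is said only for differences above 1.0 kcal/mol; both reaction energies are defined alike: the difference between the reactant and the product, each at its lowest located minimum, with the left-hand side subtracted; the structures of reactants and products were optimised once, at B3LYP-D3(BJ)/def2-SVP, and both levels use them.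

Taken at B3LYP/def2-SVP, the reaction energy is -41.3 kcal/mol in the pentafluorophenyl member's case and -44.9 kcal/mol in the methoxy member's: the methoxy member is lower in reaction energy by 3.6 kcal/mol.

The pentafluorophenyl member has a reaction energy of -41.8 kcal/mol at B3LYP-D3(BJ)/def2-SVP, the methoxy member one of -45.8 kcal/mol, so that the methoxy member lies 4.0 kcal/mol lower.

On paper, the methoxy member's reaction forwards and the pentafluorophenyl member's backwards add up to an exchange, whose energy is the methoxy member's reaction energy less the pentafluorophenyl member's.

The pentafluorophenyl member's reaction energy shifts by -0.5 kcal/mol between B3LYP/def2-SVP and B3LYP-D3(BJ)/def2-SVP; the methoxy member's shifts by -0.9 kcal/mol; the difference between the two changes by 0.4 kcal/mol, from -3.6 kcal/mol to -4.0 kcal/mol.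

In this class, where 121 pairs of 108 reactions are counted, the median sizes are 0.9 kcal/mol for the shift of a reaction energy and 0.5 kcal/mol for the change of a difference; in eight pairs out of ten the change stays at 0.9 kcal/mol or less; 87 pairs can be ranked at B3LYP/def2-SVP, and at B3LYP-D3(BJ)/def2-SVP the ranking is unchanged in 78, reversed in none and lost, as too close, in 9; this pair is one of the pairs counted for the class.

Given a further pair from this class, no correction is applied: the difference at B3LYP/def2-SVP is taken over at B3LYP-D3(BJ)/def2-SVP, and eight times out of ten that misses by 0.9 kcal/mol or less; in 78 of the 87 ranked pairs the lower member stays the same; single reaction energies are shifted more, but less than twice as much: 0.9 kcal/mol against 0.5 kcal/mol in the median; agreement between the two settings is counted; the accuracy of either level is a separate matter.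

In this pair the difference changes by 0.4 kcal/mol, within the rule's 0.9 kcal/mol; at B3LYP/def2-SVP as at B3LYP-D3(BJ)/def2-SVP, the lower reaction energy belongs to the methoxy member.

How often such an estimate holds was counted on some computed cases of the class; for further cases it may hold less often.

On the same geometries the more reliable ωB97M-V/def2-TZVP gives reaction energies of -51.7 kcal/mol for the pentafluorophenyl member and -54.4 kcal/mol for the methoxy member.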